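Seen with no number at hand, the structures draw the eye to the imino nitrogen on sulfur and to the ethyl group on that same sulfur: `CCS(=O)(=O)[N:3]=[S@:4](c1ccccc1)[CH2:5][CH3:1]>>[CH2:1]=[CH2:5].CCS(=O)(=O)[NH:3][S:4]c1ccccc1`. The step drawn here, read from left to right, is a syn elimination of a sulfilimine over five centres, the nitrogen taking the beta hydrogen, giving an alkene and a sulfenamide. S4 carries the phenyl ring, the ethyl group and N3, and N3 in turn carries the ethylsulfonyl group. As drawn, H1-N3 forms, H1-C1 breaks, C5-S4 breaks, N3-S4 drops to a single bond and C1-C5 rises to a double bond. S4 stays bonded to N3 and to the phenyl ring in the sulfenamide.

The forecaster reasoned that the imino nitrogen would reach over to a hydrogen on the carbon beta to sulfur. The forecaster mistakenly expected the electrons of H1-C1 to flow toward nitrogen and those of C5-S4 to become the new pi bond; in such an elimination nitrogen takes H1 as a proton, the electrons of H1-C1 become the pi bond and those of C5-S4 leave with sulfur. The forecaster reasoned that the sulfonyl group would make nitrogen less basic and the hydrogen transfer a little harder. It reasoned that the same group should also stabilize negative character on nitrogen in the product (probably a mistake, as that character lies mainly in the ylidic reactant), and that the phenyl group should help sulfur accommodate the change in its bonding. The forecaster expected no extra driving force from conjugation because the incipient alkene carries no substituent. From these opposing effects the forecaster inferred a single figure for the barrier. The forecaster reasoned that C5-S4 should be stretched yet still unsevered at the saddle point, since the pi bond should form only as sulfur departs. The forecaster pictured H1 sitting between C1 and N3 with H1-C1 elongated. The forecaster concluded that a transition state with both bonds partly broken and H1-N3 partly made should be central.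

The calculation locates a saddle point with a single imaginary frequency of 655i cm-1, and the path runs in one stage. Within that mode, of the stretching of the three forming and breaking bonds in the imaginary mode, H1-N3 makes up 60%. On the sulfur side, of the stretching of the three forming and breaking bonds in the imaginary mode, C5-S4 makes up 4%. Along the path H1-C1 and H1-N3 change together. The geometry of the saddle point has an angle H1-C1-C5-S4 of -6° at the transition state.

Now the lengths: the path goes from H1-C1 measuring 1.10 Å at the reactant end of the path to H1-C1 measuring 1.26 Å at the transition state. The forecast of 1.35 Å for H1-C1 came out 0.09 Å too long, which counts as a hit. The incoming partner shows H1-N3 measuring 1.46 Å, on the way to H1-N3 measuring 1.03 Å at the product end of the path. The bond to sulfur goes from C5-S4 measuring 1.84 Å at the reactant end of the path to C5-S4 measuring 2.41 Å at the transition state. The forecast of 2.30 Å for C5-S4 came out 0.11 Å too short, which counts as a hit.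

How far has each bond come, and where does the charge sit? Here bond orders are Wiberg bond orders in the IAO basis and charges are IAO charges, at B3LYP-D3(BJ)/def2-SVP. Sulfur passes from S4 with a charge of 0.89 e at the reactant end of the path to S4 with a charge of 0.57 e at the transition state. The saddle point carries an H1-C1 bond order of 0.57 and an H1-N3 bond order of 0.32. The bond order of C5-S4 at the transition state, 0.44, is smaller than that of H1-C1, 0.57. The carbon-carbon bond stands at a C1-C5 bond order of 1.35 at the transition state. In terms of progress, C5-S4 has made 52% of its change in bond order, and H1-C1 has made 41% of its change in bond order. Likewise H1-N3 has made 37% of its change in bond order, and C5-S4 is further along than H1-N3 at the transition state. On average the three forming and breaking bonds stand at 44% of their change in bond order at the transition state. The blind forecast that the transition state would be central holds: the transition state is central.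

That leaves the energy of the step. What follows is electronic energy at ωB97M-V/def2-TZVP on geometries from B3LYP-D3(BJ)/def2-SVP in the gas phase, with each barrier counted from the minimum at the reactant end of the path, wherever nothing else is named. Between its two ends the step comes with a reaction energy that comes to -0.1 kcal/mol in electronic energy between the minima at the two ends of the path at ωB97M-V/def2-TZVP//B3LYP-D3(BJ)/def2-SVP in the gas phase. As for the climb, in the calculation, keeping the structures of the saddle point and of the minima on both sides as B3LYP-D3(BJ)/def2-SVP gave them, the barrier in electronic energy above the minimum at the reactant end of the path in the gas phase is 21.3 kcal/mol at B3LYP-D3(BJ)/def2-SVP, 26.0 kcal/mol at B3LYP/6-31G(d), 29.7 kcal/mol at PBE0-D3(BJ)/def2-TZVP, 26.5 kcal/mol at ωB97X-D/def2-SVP and 33.5 kcal/mol at ωB97M-V/def2-TZVP. The blind forecast of 28.0 kcal/mol for the barrier in electronic energy above the minimum at the reactant end of the path at ωB97M-V/def2-TZVP//B3LYP-D3(BJ)/def2-SVP in the gas phase came out 5.5 kcal/mol too low.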